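`C=C[C:2](=O)[CH2:3][CH:5](N)[CH:4](C)C`

The ring of atoms in which the bonds change has four members at the saddle point, C2, C3, C5 and C4, in the labelled reaction `C=C[C:2](=O)[CH2:3][CH:5](N)[CH:4](C)C>>N[CH:5]=[CH2:3].C=C[C:2](=O)[CH:4](C)C`. A carbon-carbon bond forms, two carbon-carbon bonds break and a carbon-carbon single bond becomes a double bond: this step and the other members of its class, steps that start from one molecule, taken from two public data sets and computed anew, share this pattern of bonds. Of a structure only the changing bonds, and which of them have an atom in common, decide on membership; 10 non-hydrogen atoms is the largest member's size.

What is the starting molecule? The reactant `C=C[C:2](=O)[CH2:3][CH:5](N)[CH:4](C)C` is an open-chain ketone that also carries an amino group. Its carbonyl carbon, C2, bears the oxygen, a vinyl group and C3. C3 is a methylene carbon that links C2 to C5. C5 bears the amino group, one hydrogen and C4. C4 bears two methyl groups and one hydrogen, which makes it the central carbon of an isopropyl group. Along the chain the four labelled carbons stand in the order C2, C3, C5, C4, and C2 and C4 have no bond between them as drawn.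

Which bonds are lost? C3-C2 breaks and C5-C4 breaks. Both are single bonds as drawn, and each has one end on C5-C3.

Which bonds are gained? C4-C2 forms, a new carbon-carbon single bond between the carbonyl carbon and the isopropyl carbon. C5-C3 rises to a double bond.

What comes out? One molecule becomes two. The first, `N[CH:5]=[CH2:3]`, is vinylamine: its new double bond C5-C3 has the amino group and one hydrogen on C5 and two hydrogens on C3. The second, `C=C[C:2](=O)[CH:4](C)C`, is a ketone in which the new bond C4-C2 places the isopropyl group on the carbonyl carbon, next to the vinyl group.

Both barriers count from the minimum at the reactant end of the path, at B3LYP-D3(BJ)/def2-SVP, with geometries and harmonic frequencies of that level, as an ideal gas at 298.15 K and 1 atm; in this class one molecule passes through the saddle point. To reach a free energy of activation the electronic barrier is corrected for zero-point energy, for thermal enthalpy and, through minus the temperature times its change, for entropy.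

In electronic energy the barrier is 75.1 kcal/mol, in free energy 73.0 kcal/mol: this step's correction comes to -2.1 kcal/mol.

406 steps counted for the class: a median correction of -2.1 kcal/mol, four in five between -3.5 kcal/mol and -1.0 kcal/mol; this step's correction lies inside that range.

On a further step of the class take 2.1 kcal/mol off the electronic barrier and keep a margin of 1.4 kcal/mol: that held in at least four of five counted steps. For this step the median correction gives 73.0 kcal/mol, the computed barrier 73.0 kcal/mol: a gap of 0.0 kcal/mol, inside the margin.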